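Bonds made and broken in `C[C:6]1(C)[CH:5]=[CH:7][C:8](c2ncco2)=[CH:1][S:4]1>>C[C:6](C)=[CH:5]/[CH:7]=[C:8](/c1ncco1)[CH:1]=[S:4]`: S4-C6 has to break, and double bonds have to be made at S4-C1, C6-C5 and C7-C8.

The step drawn here, read from left to right, is a six-electron ring opening of a 2H-thiopyran, in which the bond from sulfur to the saturated ring carbon breaks, to an open-chain thiocarbonyl compound with a cis middle double bond.

Reactant side, for my notes: one six-membered ring, S4, C6, C5, C7, C8, C1, with sulfur as its only heteroatom. S4 has just two partners, C6 and C1. C6 carries two methyl groups and has no hydrogen. C5 and C7 have one hydrogen each and share a ring double bond; C8 and C1 share the other one. C1 has one hydrogen. C8 bears an oxazole ring, attached through the oxazole carbon between nitrogen and oxygen.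

Product side: no ring through sulfur any more, just a chain running S4, C1, C8, C7, C5, C6, with double and single bonds alternating along it. C5-C7 and C8-C1 each drop to a single bond. S4 is the chain end, bonded to C1 alone, and with the hydrogen on C1 that end is a thioaldehyde. The far end is C6, a dimethyl-substituted alkene carbon. C8 is now an alkene carbon joined to C7, with C1 and the oxazole ring as its two other partners.

Reaction energies are differences between the reactant and the product, each at its lowest located minimum; all energies are electronic energies in the gas phase; both levels are run on one set of geometries, from B3LYP-D3(BJ)/def2-SVP.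

This step's reaction energy reads 10.6 kcal/mol at B3LYP/def2-SVP and 14.1 kcal/mol at B3LYP-D3(BJ)/def2-SVP; that is a shift of +3.5 kcal/mol.

Over 290 counted steps of this class, shifts run from +1.4 kcal/mol to +4.0 kcal/mol in eight cases of ten, with a median of +2.7 kcal/mol; among those counted, this step lies inside that span.

For a further step in this class, the class's rule gives its reaction energy at B3LYP-D3(BJ)/def2-SVP as the one at B3LYP/def2-SVP plus 2.7 kcal/mol, give or take 1.3 kcal/mol, as far as that span reaches from the median; the margin tells how well the one level can stand in for the other in this class, not how accurate either is.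

On this step: 10.6 kcal/mol plus 2.7 kcal/mol gives 13.3 kcal/mol, where B3LYP-D3(BJ)/def2-SVP gives 14.1 kcal/mol; the difference, 0.8 kcal/mol, is inside the margin. B3LYP-D3(BJ)/def2-SVP puts this step's reaction energy too low: on the same geometries ωB97M-V/def2-TZVP gives +21.2 kcal/mol.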